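`C[C:3]#[N+:1][O-:2].C[C:4](C)=[CH2:7]`

I trace the ring of reacting atoms: C3, N1, O2, C4, C7. Five atoms, and that is the ring at the saddle point. I write the step out as `C[C:3]#[N+:1][O-:2].C[C:4](C)=[CH2:7]>>C[C:3]1=[N:1][O:2][C:4](C)(C)[CH2:7]1`.

I take the partners one at a time. In `C[C:3]#[N+:1][O-:2]` the carbon C3 bears a methyl group and a triple bond to N1. N1 carries the positive formal charge. O2 carries the negative one. In `C[C:4](C)=[CH2:7]` the carbon C4 bears two methyl groups, and C7 is the methylene end.

Now the bonds. C3-C7 forms. O2-C4 forms. That makes two new bonds, and they join the two molecules at both ends, so a ring closes. C3-N1 drops to a double bond. C7-C4 drops to a single bond. The product is `C[C:3]1=[N:1][O:2][C:4](C)(C)[CH2:7]1`. I see O2 bonded to the carbon with the two methyl groups, and C7 as a ring methylene next to C3.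

The structures are settled. Energies come next, and I fix the convention before any of them: the level is B3LYP-D3(BJ)/def2-SVP in the gas phase and the energies are given in electronic energy, unless something else is named; a barrier is counted from the separated molecules. The saddle point and the minima on both sides were optimised at B3LYP-D3(BJ)/def2-SVP. The two other levels are single points on those geometries.

What is open? How high is the barrier at the geometry's own level? What do the two other basis sets give for it? What does each give for the reaction energy? By how much does each shift the barrier?

The barriers come first. As for the climb, the barrier in electronic energy above the separated molecules in the gas phase, always with the saddle point and the minima on both sides as optimised at B3LYP-D3(BJ)/def2-SVP, comes to 9.4 kcal/mol at B3LYP-D3(BJ)/def2-SVP, 8.2 kcal/mol at B3LYP-D3(BJ)/6-31G(d) and 11.9 kcal/mol at B3LYP-D3(BJ)/def2-TZVP.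

Next the reaction energies, in the same order of levels. At the geometry's own level the calculation finds a reaction energy of -44.4 kcal/mol in electronic energy between the separate, relaxed molecules of the two sides at B3LYP-D3(BJ)/def2-SVP in the gas phase. The next single point has a reaction energy of -48.3 kcal/mol in electronic energy between the separate, relaxed molecules of the two sides at B3LYP-D3(BJ)/6-31G(d)//B3LYP-D3(BJ)/def2-SVP in the gas phase. The remaining single point comes out with a reaction energy of -40.3 kcal/mol in electronic energy between the separate, relaxed molecules of the two sides at B3LYP-D3(BJ)/def2-TZVP//B3LYP-D3(BJ)/def2-SVP in the gas phase.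

Now the shifts against the geometry's own level. For one, going from B3LYP-D3(BJ)/def2-SVP to B3LYP-D3(BJ)/6-31G(d)//B3LYP-D3(BJ)/def2-SVP, in electronic energy in the gas phase, lowers the barrier, counted from the separated molecules, by 1.2 kcal/mol. For the other, going from B3LYP-D3(BJ)/def2-SVP to B3LYP-D3(BJ)/def2-TZVP//B3LYP-D3(BJ)/def2-SVP, in electronic energy in the gas phase, raises the barrier, counted from the separated molecules, by 2.5 kcal/mol. Outside that comparison, ωB97M-V/def2-TZVP, which benchmarks usually find more accurate, gives this step a reaction energy of -51.0 kcal/mol on the same geometries. ωB97M-V/def2-TZVP also gives this step a barrier of 13.8 kcal/mol, though it may overshoot there.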